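The bonds to be made and broken lie between the labelled atoms of `Brc1ccc([C@@H:7]([F:9])[CH2:1][SiH3:5])cc1>>[F:9][SiH3:5].Brc1ccc([CH:7]=[CH2:1])cc1`. The step drawn here, read from left to right, is a four-centre beta-elimination of a 2-substituted ethylsilane. The reactant is one neutral molecule, and its four reacting atoms run in a chain: Si5, C1, C7, F9. Si5 is a silicon atom with three hydrogens, joined to the methylene carbon C1 by Si5-C1. C7 is the benzylic carbon, a stereocentre drawn with one configuration; it holds fluorine F9 through C7-F9 and carries a para-bromophenyl ring. The product side holds two neutral molecules. One is fluorosilane, whose single bond between heavy atoms is Si5-F9, the new bond of the step. The other is para-bromostyrene, in which C1 and C7 make up the vinyl group. Si5-C1 breaks, which places silicon and the former methylene carbon in separate molecules. C7-F9 breaks in the same step, and F9 ends on silicon. C1-C7 rises to a double bond, with C1 now a methylene end. C7 on the product side is a doubly bonded carbon with one hydrogen, and no stereocentre. In this class one molecule becomes two; the geometries, the harmonic frequencies and the energies all come from one level, B3LYP-D3(BJ)/def2-SVP in the gas phase; each reaction energy is the difference between the separate, relaxed molecules of the two sides: what the product side has, less what the reactant side has. The electronic reaction energy of this step, -9.6 kcal/mol, becomes -11.7 kcal/mol with zero-point energy: the correction amounts to -2.1 kcal/mol. The correction is a change in zero-point energy, the energy that every vibration keeps even at absolute zero: one molecule ends as two, so some vibrations have turned into free motion, and the product side holds less zero-point energy. Across all classes, over 8,144 computed steps in which one molecule becomes two (none larger than 24 non-hydrogen atoms), the median of the corrections is -3.8 kcal/mol and four in five fall between -5.0 kcal/mol and -2.4 kcal/mol; for a step whose class is not counted, that gives: electronic reaction energy less 3.8 kcal/mol, margin 1.4 kcal/mol. Counting this class alone, 158 steps give a median correction of -2.2 kcal/mol, four in five between -3.1 kcal/mol and -1.8 kcal/mol; this step lies inside that range. To estimate the reaction energy with zero-point energy of a further step of this class, take 2.2 kcal/mol off its electronic reaction energy and allow 0.9 kcal/mol (how far that range reaches from its median); it is the correction's spread that the margin measures: how accurate the reaction energy is at this level is another matter. On this step the coarser rule gives -13.4 kcal/mol against -11.7 kcal/mol computed: 1.7 kcal/mol apart, outside the coarser rule's margin of 1.4 kcal/mol. The class's rule on this step: -9.6 kcal/mol less 2.2 kcal/mol gives -11.8 kcal/mol, 0.1 kcal/mol from the computed -11.7 kcal/mol, inside the class's margin of 0.9 kcal/mol; the nearer estimate is the class's.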